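In `[C-:3]#[O+:4].C/C=[C:8](\N)[NH:2]O>>C/C=[C:8](\N)[C:3](=[O:4])[NH:2]O`, two bonds have to be made and one broken: C3-C8 forms, N2-C3 forms and N2-C8 breaks. A carbon-carbon bond forms, a carbon-nitrogen bond forms, a carbon-nitrogen bond breaks and a carbon-oxygen triple bond becomes a double bond: this step and the other members of its class, steps that start from two molecules, taken from a public data set and computed anew, share this pattern of bonds. In the steps of one class the same bonds change and the same ones share an atom; the members have at most 10 non-hydrogen atoms. The first molecule, `[C-:3]#[O+:4]`, is carbon monoxide: C3 and O4 are joined by a triple bond, with a formal negative charge on C3 and a formal positive charge on O4. The second molecule, `C/C=[C:8](\N)[NH:2]O`, is an open-chain alkene. C8 is one of its two doubly bonded carbons and carries an amino group and N2 as substituents, and the other alkene carbon bears a methyl group and a hydrogen. N2 bears one hydrogen and a hydroxyl group besides its bond to C8. At the saddle point, three of the four labelled atoms, C3, C8 and N2, form a ring, and O4 lies outside it. New in the product `C/C=[C:8](\N)[C:3](=[O:4])[NH:2]O` is a carbonyl group at C3, with a double bond C3-O4 and no formal charge on either atom. N2 is now an amide nitrogen bearing its hydroxyl group, and C8 bears the carbonyl carbon in place of N2. Electronic energies in the gas phase, barriers from the separated molecules; both levels on geometries from B3LYP-D3(BJ)/def2-SVP. At M06-2X/def2-TZVP this step's barrier is 67.8 kcal/mol, at ωB97M-V/def2-TZVP 68.8 kcal/mol: a move by +1.0 kcal/mol. The 68 steps of its class computed alike show +0.5 kcal/mol in the median for that change, eight of ten between -0.4 kcal/mol and +1.3 kcal/mol: this step lies inside that span. A small median move, +0.5 kcal/mol: what counts on a next step of this class computed alike is the allowance, 0.9 kcal/mol around the barrier at M06-2X/def2-TZVP with the median added: it held in eight of ten or more of these steps. This step itself: 67.8 kcal/mol at M06-2X/def2-TZVP against 68.8 kcal/mol at ωB97M-V/def2-TZVP, 1.0 kcal/mol apart; with the median added 68.3 kcal/mol, 0.5 kcal/mol apart: within the allowance. This step is one of the 68 steps counted.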